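The question: for the step `C/[N:4]=[N+:2](\C)[N-:7]C(=O)C(F)(F)F.Cl[C:9]#[CH:8]>>C[N:4]1[N:2](C)[N:7](C(=O)C(F)(F)F)[C:9](Cl)=[CH:8]1`, how high is the barrier, how long are the two forming bonds at the transition state, and where along the path does that transition state stand?

A forecaster could see the structures, the bonds that change, the level and the medium, and it could see no number of the calculation. The step drawn here, read from left to right, is a 1,3-dipolar cycloaddition of an azimine to an alkyne. Partner A is `C/[N:4]=[N+:2](\C)[N-:7]C(=O)C(F)(F)F`, which bears N2, N4 and N7, and partner B is `[CH:8]#[C:9]Cl`, which bears C8 and C9. As drawn, N4 carries one methyl group and a double bond to N2, which bears the second methyl group and the formal positive charge. N7 bears the formal negative charge and the trifluoroacetyl group. On partner B, C9 carries the chlorine and C8 carries the hydrogen, with a triple bond between them. Two new bonds form, N4-C8 and N7-C9, and they close a five-membered ring of N4, N2, N7, C9 and C8. In that ring N4-N2 drops to a single bond, and the link between C8 and C9 is drawn double.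

The forecaster reasoned that the lone methyl group would leave N4 the nucleophilic end of the dipole. It reasoned that the trifluoroacetyl group would draw the negative charge of N7 into the carbonyl and make N7 a poor nucleophile. The forecaster thought that the chlorine would leave C8 the end best able to accept an incoming nucleophile. It thought that C9 would be the electrophile-like carbon toward a soft nitrogen. The forecaster reasoned that the pairing of N4 with C8 and of N7 with C9 would put the stronger nitrogen on the more available carbon. The forecaster expected strong asynchronicity, with N4-C8 the shorter of the two at the transition state and N7-C9 lagging. The forecaster judged that the dipole would be reactive, but that the acyl group would damp it and that partner B would not be a strong dipolarophile. It concluded that the barrier should reflect that balance. The forecaster reasoned that a strongly exothermic step with both forming bonds still stretched would have a central transition state.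

Now the calculation. How do the frontier orbitals of the two partners line up? Of the two frontier pairings, the gap from the HOMO of partner A to the LUMO of partner B at B3LYP-D3(BJ)/def2-SVP, 7.9 eV, is larger than the gap from the HOMO of partner B to the LUMO of partner A at B3LYP-D3(BJ)/def2-SVP, 5.2 eV.

How high is the climb from the separated partners? What follows is electronic energy with zero-point energy at ωB97M-V/def2-TZVP on geometries from B3LYP-D3(BJ)/def2-SVP in the gas phase wherever nothing else is named, with each barrier counted from the separated molecules. Keeping the structures of the saddle point and of the minima on both sides as B3LYP-D3(BJ)/def2-SVP gave them, the barrier in electronic energy with zero-point energy above the separated molecules in the gas phase is 9.0 kcal/mol at B3LYP-D3(BJ)/def2-SVP, 16.1 kcal/mol at B3LYP/6-31G(d), 7.8 kcal/mol at B3LYP-D3(BJ)/6-31G(d), 13.2 kcal/mol at M06-2X/6-311+G(d,p) and 14.6 kcal/mol at ωB97M-V/def2-TZVP. The blind forecast of 19.0 kcal/mol for the barrier in electronic energy with zero-point energy above the separated molecules at ωB97M-V/def2-TZVP//B3LYP-D3(BJ)/def2-SVP in the gas phase lies 4.4 kcal/mol over the calculated value.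

Next comes the medium. Going from the gas phase to the SMD (solvation model based on density) continuum model of acetonitrile at B3LYP-D3(BJ)/def2-SVP, in electronic energy, raises the barrier, counted from the separated molecules, by 2.0 kcal/mol. The second solvent treated in the same way is toluene. Going from the gas phase to the SMD (solvation model based on density) continuum model of toluene at B3LYP-D3(BJ)/def2-SVP, in electronic energy, moves the barrier, counted from the separated molecules, by 0.2 kcal/mol, which counts as about the same.

Over the whole step the calculation arrives at a reaction energy of -59.3 kcal/mol in electronic energy with zero-point energy between the separate, relaxed molecules of the two sides at ωB97M-V/def2-TZVP//B3LYP-D3(BJ)/def2-SVP in the gas phase. The path runs in one stage.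

How long are the forming bonds at the saddle point? The optimised structure has an N4-C8 distance of 2.10 Å at the transition state. The forecast of 2.15 Å for N4-C8 is 0.05 Å longer than the calculated value and counts as a hit. For the other forming bond, the saddle point shows an N7-C9 distance of 2.27 Å. The forecast of 2.45 Å for N7-C9 is 0.18 Å longer than the calculated value. The closed ring has an N4-C8 distance of 1.40 Å at the product end of the path and an N7-C9 distance of 1.44 Å.

The charges are IAO charges and the bond orders are of Wiberg's kind, in the IAO basis, at B3LYP-D3(BJ)/def2-SVP. How far have the bonds moved at the saddle point? The two forming bonds carry a bond order of 0.35 for N4-C8 at the transition state and a bond order of 0.25 for N7-C9. The bonds of the two partners stand at a bond order of 1.35 for N4-N2, a bond order of 2.44 for C8-C9 and a bond order of 1.25 for N2-N7. N4-C8 has made 31% of its change in bond order, and N7-C9 has made 25% of its change in bond order. On average the two forming bonds stand at 28% of their change in bond order. As to where the saddle point stands along the path, the blind forecast that the transition state would be central does not hold: the saddle point is early.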